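Bonds to account for in `N#C[C@H:7]1[C:5](=O)[CH:8]=[C:1]1c1ccoc1>>N#C/[CH:7]=[C:1](/c1ccoc1)[CH:8]=[C:5]=O`: C5-C7 has to break, and it is the one connection that goes. Every other change is one of order between atoms that stay linked: C5-C8 rises to a double bond, C1-C7 rises to a double bond, and C8-C1 drops to a single bond. The step drawn here, read from left to right, is an electrocyclic ring opening of a cyclobutenone to a vinylketene.

Now the left side, slowly, since I always misread these labels. The reactant is a four-membered carbon ring holding a ketone and one ring double bond. Going round it: C1, C7, C5, C8, and back to C1. C5 is the carbonyl carbon, and C8-C1 is the ring double bond. C7 is the saturated ring carbon, drawn with a defined configuration, and it carries one hydrogen and a cyano group. C8 carries one hydrogen. C1 carries a furan ring, joined through a ring carbon that is one atom removed from the furan oxygen.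

What that means at the reacting atoms: the bond that breaks joins the carbonyl carbon C5 to C7, the carbon with the cyano group, so the cyano group stands directly on one end of C5-C7. The other end, C5, has only its oxygen besides its two ring neighbours. The furan ring stands on C1, which is bonded to C7 and to C8 and lies at neither end of C5-C7. The cyano group and the furan ring appear unchanged on the right.

The right side is an open chain. Start at C7, with its hydrogen and cyano group, go by a double bond to C1, with the furan ring, by a single bond to C8, with its hydrogen, and by a double bond to C5, which has a double bond to oxygen as well. That last stretch is the ketene end. C7 is now an alkene carbon, so the stereocentre of the reactant is gone. The product is drawn with the cyano group and the furan ring on opposite sides of C1-C7, which puts the cyano group on the same side as C8.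

A bond's progress is the share made of its change in Wiberg bond order from end to end of the path; the energies, electronic, in the gas phase, at B3LYP-D3(BJ)/def2-SVP, count from the minimum at the reactant end of the path. 21.3 kcal/mol up to the saddle point, -4.6 kcal/mol from end to end of the path. The saddle point has C5-C7 at 2.18 Å (bond order 0.36). At the saddle point the breaking bond has come 62% of its way; its class, 632 steps computed alike, has a median of 59%, with eight of ten from 56% to 63%: this step lies at the upper edge of that span, within a point of its end. These steps split at their median reaction energy, -1.5 kcal/mol: the half with the lower reaction energies has its saddle points at a median of 58%, the other half at 60%: in this class the bonds have come less far at the saddle points of the steps with the lower reaction energies; this step is of the half with the lower reaction energies. Three classes, computed alike and ordered by their median reaction energies, each with that median and, behind it, the median of how far the bonds have come at its saddle points: a 1,3-dipolar cycloaddition of a nitrile ylide to an alkene, 166 steps: -61.9 kcal/mol, 23%; a [2+2] cycloaddition of two ketenes to a 4-alkylidene beta-lactone (the diketene type), 251 steps: -30.8 kcal/mol, 33%; this step's class, 632 steps: -1.5 kcal/mol, 59%. On a next step of this step's class allow for 4 points to either side of the class's median: eight of ten or more of its steps lie within that; less far the lower that next step's reaction energy. At the more reliable ωB97M-V/def2-TZVP the median reaction energy for the 1,3-dipolar cycloaddition of a nitrile ylide to an alkene would be about -70 kcal/mol in place of -61.9 kcal/mol.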